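The ring of atoms in which the bonds change belongs to the reaction `C[C:5](C)=[S+:4][O-:9].C[C:2]#[C:8]c1ccc(Cl)cc1>>C[C:5]1(C)[S:4][O:9][C:8](c2ccc(Cl)cc2)=[C:2]1C`, and at the transition state it holds five atoms: C5, S4 and O9 from one partner, C2 and C8 from the other. The partner `C[C:5](C)=[S+:4][O-:9]` is a chain of three heavy atoms. C5 carries two methyl groups and a double bond to S4, and S4 carries O9 through a single bond. Formal charges are drawn on this chain: plus on S4, minus on O9. The other partner, `C[C:2]#[C:8]c1ccc(Cl)cc1`, is an alkyne. Its triple bond joins C2, which carries a methyl group, to C8, which carries a chlorophenyl ring with the chlorine para to the alkyne. Neither alkyne carbon bears a hydrogen. The two ends of the chain, C5 and O9, are the atoms that gain new bonds, and the two alkyne carbons are the atoms that receive them.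

Which end goes to which carbon can be read from the drawn product, `C[C:2]1=[C:8](c2ccc(Cl)cc2)[O:9][S:4][C:5]1(C)C`: C5 is bonded to C2, and O9 to C8. C5-C2 forms and O9-C8 forms in the same step. The carbon with the two methyl groups thus ends up beside the methyl-bearing alkyne carbon, and the aryl-bearing alkyne carbon ends up on oxygen. C5-S4 drops to a single bond, and C5 carries four single bonds in the product: to two methyl carbons, to S4 and to C2. C2-C8 goes from triple to double. In the drawn product S4 has two single bonds, to C5 and O9, and the formal charges are gone. The atoms of the product's ring, in sequence, are C5, S4, O9, C8 and C2, and that ring holds one double bond, between C8 and C2.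

Each number in a solvent rests on single points at the gas-phase geometries, in electronic energy at B3LYP-D3(BJ)/def2-SVP, and is set against the gas phase; the barrier is counted from the complex of the two partners; up to 0.5 kcal/mol counts as about the same. For this step the calculation arrives at a barrier of 25.4 kcal/mol in the gas phase. With the conductor-like model, acetonitrile raises the barrier by 1.5 kcal/mol; toluene raises it by 0.9 kcal/mol. With SMD, acetonitrile raises the barrier by 1.3 kcal/mol; toluene raises it by 0.8 kcal/mol. For each solvent the two continuum models, the conductor-like one and SMD, give barriers within 0.5 kcal/mol of each other. By charge is meant the IAO charge. The labelled atoms are C5, S4 and O9 of the chain and the alkyne carbons C2 and C8; at them C5-C2 and O9-C8 form, C5-S4 drops to a single bond and C2-C8 drops to a double bond. Signs aside, the labelled atoms bear 0.37 e less charge at the transition state than at the reactant end of the path. Take 100 steps computed alike whose labelled atoms bear over 0.10 e less charge, signs aside, at the transition state: acetonitrile in the conductor-like model lowers the barrier in 31 of them, leaves it about the same in 35 and raises it in 34; this step is among the 34 with the higher barrier; in SMD acetonitrile raises this step's barrier. A basis as small as def2-SVP describes oxidised sulfur poorly. On the same geometries the more reliable ωB97M-V/def2-TZVP gives this step a gas-phase barrier of 32.5 kcal/mol.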